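`C[C:2]#[N+:7][CH2-:5].Clc1cccc([C:4]#[N:8])c1`

Note to self, read the drawing before anything else. A methyl group sits on C2 at one end of the ylide, N7 next to it carries a formal plus charge, and C5 at the other end is a methylene carbon with a formal minus charge. In the partner, C4 is the cyano carbon, bonded to a benzene ring that has a chlorine meta to the cyano group, and N8 is the terminal nitrogen. The step as drawn: `C[C:2]#[N+:7][CH2-:5].Clc1cccc([C:4]#[N:8])c1>>C[C:2]1=[N:7][CH2:5][N:8]=[C:4]1c1cccc(Cl)c1`

The step drawn here, read from left to right, is a 1,3-dipolar cycloaddition of a nitrile ylide to a nitrile.

Left side: two separate molecules, the ylide `[CH2-:5][N+:7]#[C:2]C` and the nitrile `[N:8]#[C:4]c1cccc(Cl)c1`. Right side: one neutral molecule, `C[C:2]1=[N:7][CH2:5][N:8]=[C:4]1c1cccc(Cl)c1`, a five-membered ring of three carbons and two nitrogens. Two bonds are new on the product side. C2-C4 forms, between the methyl-bearing carbon of the ylide and the cyano carbon. C5-N8 forms, between the methylene carbon and the nitrile nitrogen. C4-N8 is a triple bond on the left and a double bond on the right. The triple bond of the ylide is drawn as a double bond in the ring, and the formal charges on N7 and C5 are gone. Atoms joined on the left all stay joined on the right, so no bond is lost outright. In the ring, C5 stands between N7 and N8.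

By reaction energy is meant the difference between the separate, relaxed molecules of the two sides; only the level of the energy changes: the geometries are those of B3LYP-D3(BJ)/def2-SVP; electronic energies in the gas phase are used throughout. For this step the calculation gives a reaction energy of -63.3 kcal/mol at B3LYP-D3(BJ)/def2-SVP and of -57.3 kcal/mol at B3LYP-D3(BJ)/def2-TZVP; that is a shift of +6.0 kcal/mol. Over 39 counted steps of this class, the shift has its median at +6.0 kcal/mol; +5.2 kcal/mol to +6.6 kcal/mol holds eight of ten; among those counted, this step lies inside that span. For a further step in this class, add 6.0 kcal/mol to its reaction energy at B3LYP-D3(BJ)/def2-SVP to estimate the one at B3LYP-D3(BJ)/def2-TZVP; the margin is 0.8 kcal/mol, as far as that span reaches from the median; the margin is on the shift between the two levels alone, not on how accurate either level is. On this step -63.3 kcal/mol plus 6.0 kcal/mol gives -57.3 kcal/mol, which is the value computed at B3LYP-D3(BJ)/def2-TZVP to the tenth. This step's reaction energy is better taken from ωB97M-V/def2-TZVP, which on the same geometries gives -66.3 kcal/mol.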